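How high is the barrier for this step? Time to go to the drawing and read it slowly.

`[CoH:4]<-1(<-[CH2:6]=[CH:3]1CNC(=S)N/N=C1\C(Nc2ccccc21)=O)(<-[C-]#[O+])(<-[C-:5]#[O+])<-[P:1](c1ccccc1)(c1ccccc1)c1ccccc1>>[Co:4](<-[C-]#[O+])(<-[P:1](c1ccccc1)(c1ccccc1)c1ccccc1)(<-[C-:5]#[O+])[CH2:6][CH2:3]CNC(=S)N/N=C1/c2ccccc2NC1=O`

An arrow marks a ligand atom that lends electrons to the metal, and arrows from neighbouring carbons stand together for one side-on hold. Start with what sits on the metal. In the starting complex Co4 carries triphenylphosphine and two carbon monoxide ligands. Co4 also carries H4 and the alkene, which is C3 bonded to the terminal C6. C5 belongs to one of the carbonyls, and the phosphine reaches Co4 through P1. The chain on C3 ends in an isatin thiosemicarbazone. The step is an insertion of an alkene into a cobalt-hydrogen bond that gives the linear alkyl. C3-H4 forms, and Co4-H4 and Co4-C3 pass into an agostic contact. A neural network potential named OrbMol v2 yielded both energies and geometries; OrbMol v2 imitates ωB97M-V/def2-TZVPD, and a small network trained at that level on similar steps corrected energies and geometries alike. All three points were computed as singlets. One arrangement of the ligands was computed.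

The forecaster had the structures, the type of step, the method and a remark on the start, but no number. The forecaster read the metal as a crowded, saturated centre, with H4 and the phosphine on the same axis and the alkene and both carbonyls around the waist. It reasoned that the alkene rested where back-donation was strongest and had to swing about its bond to the metal before H4 could reach C3, and it counted the lost back-donation and the strain from the phosphine and the long substituent as a penalty. It judged that the phosphine, a strong donor, enriched the metal and made H4 more hydridic, while the carbonyls kept the metal electrophilic enough to accept the migration. It also reasoned that the phosphine loosened Co4-H4, and it expected a moderate barrier overall. For the saddle point it pictured a compact arrangement, with H4 still near the metal and some agostic character in the new contact to C3. It expected a mildly downhill step, reasoning that the new carbon-hydrogen and cobalt-alkyl bonds, the relief of crowding and a contact from the alkyl chain outweighed the unsaturated metal.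

Now the calculation. Barriers are counted from the starting minimum, in gas-phase electronic energy. The profile opens with a climb of 4.9 kcal/mol to the saddle point. The path was traced from a single starting conformer. For the barrier the guess stood at 12.0 kcal/mol, 7.1 kcal/mol too high. The step ends 4.1 kcal/mol below its start, and the guess for end minus start, -4.0 kcal/mol, lay 0.1 kcal/mol too high. That leaves a barrier that comes to 9.0 kcal/mol for the way back.

On to the geometry, picturing the start first. At the start the alkene lies across the line from Co4 to H4, so its turn is part of the climb. Next, the hydrogen in transit. C3-H4 is 1.60 Å at the saddle and 1.17 Å in the product form, and the forecast of 1.68 Å for C3-H4 at the saddle came out 0.08 Å too long. Co4-H4 moves from 1.46 Å in the reactant form to 1.49 Å at the transition state and to 1.74 Å in the product form, and for Co4-H4 in the transition state the guess stood at 1.53 Å, 0.04 Å too long. Then the alkene carbons. Co4-C3 runs from 2.09 Å through 2.13 Å at the saddle to 2.20 Å. C3-C6 stands at 1.40 Å in the transition structure, against 1.39 Å in the reactant form and 1.49 Å in the product form. Co4-C6 moves from 2.06 Å at the saddle point to 1.95 Å in the product form. The shape of the saddle point deserves a note too. The angle C6-Co4-H4 measures 86° at the transition state, and the angle Co4-H4-C3 measures 87° in the transition state. The carbonyl gets a line as well. Co4-C5 goes from 1.78 Å through 1.80 Å in the transition state to 1.74 Å. At the start P1 stands opposite H4 on Co4, and at the end it stands beside H4. Read the end of the step with care. At the end H4 and C3 are held by Co4 in an agostic contact, which the drawing leaves out. Caveats for the margin: zero-point energy is left out of the electronic energies, and a hydrogen moves in this step. No other reactive group of the molecule was examined.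

The calculation did not choose which carbon ends on cobalt; the drawing set it.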